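In `Clc1cccc(/[CH:6]=[CH:8]/[CH2:5][O:2][CH:7]=[CH2:4])c1` an oxygen atom, O2, links two carbon chains. On one side it carries a vinyl group, C7 and the terminal methylene C4. On the other side it is bonded to the methylene C5, which continues through C8 to C6. The chlorophenyl ring stands on C6. In the product `Clc1cccc([C@@H:6]([CH2:4][CH:7]=[O:2])[CH:8]=[CH2:5])c1` that ring is still on C6, which now also carries the chain that ends in an aldehyde.

Which bonds must change? C4-C6 forms and O2-C5 breaks. In the drawn structures C7-O2 rises to a double bond and C5-C8 rises to a double bond. C4-C7 drops to a single bond and C8-C6 drops to a single bond. The reacting atoms form a ring of six atoms at the transition state, and its shape is a boat.

What would one expect from the structures alone? The forecaster reasoned that such a cyclic shift needs no intermediate, so the path should pass through a single transition state. It reasoned that in a boat the overlap between C4 and C6 should be poor and that the two ends should repel each other. The forecaster argued that the aryl ring would have to give up its conjugation with the neighbouring double bond as C6 becomes tetrahedral, and that this should push the barrier upward. The forecaster judged the carbon-oxygen bond weak and polarizable, and it thought that the oxygen could carry some negative charge as the bond loosens. The cleavage was therefore expected to run before the making of the carbon-carbon bond. The forecaster thought that the aryl-bearing carbon would be reluctant to pyramidalize, which should keep the transition state from being early. The energy gained with the carbonyl group was expected to keep it from being late.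

Two conventions come before the numbers: barriers are counted from the minimum at the reactant end of the path; unless something else is named they are given in electronic energy, in the gas phase, at B3LYP-D3(BJ)/def2-SVP, and bond orders are Wiberg bond orders in the IAO basis.

Where do the atoms stand near the start of the stretch? The calculation finds that at 2% of the stretch of the path in which the bonds change the electronic energy at B3LYP-D3(BJ)/def2-SVP in the gas phase is 15.9 kcal/mol above the minimum at the reactant end of the path, with C4-C6 at 2.75 Å (bond order 0.03), O2-C5 at 1.51 Å (0.86).

Where along the stretch does the top lie? The transition state comes at 42% of the stretch of the path in which the bonds change. On its position, the blind forecast that the transition state would be central holds: judged by how far the bond changes have come, the transition state is central.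

Do the two bonds change at one pace? O2-C5 is half changed at 32% of the stretch of the path in which the bonds change, and C4-C6 is half changed at 61% of that stretch. As to the sequence, the blind forecast that O2-C5 would change before C4-C6 along the path holds: along the path C4-C6 lags behind O2-C5.

What is left to look at near the product end? There at 99% of the stretch of the path in which the bonds change the electronic energy at B3LYP-D3(BJ)/def2-SVP in the gas phase is 5.5 kcal/mol above the minimum at the reactant end of the path, with C4-C6 at 1.70 Å (bond order 0.88), O2-C5 at 2.54 Å (0.02). The blind forecast that the path would run in one stage holds: the path runs in one stage.

How high is the climb? The path's own top corresponds to a barrier of 30.6 kcal/mol in electronic energy above the minimum at the reactant end of the path at B3LYP-D3(BJ)/def2-SVP in the gas phase. The second level on the same geometry yields a barrier of 37.1 kcal/mol in electronic energy above the minimum at the reactant end of the path at ωB97M-V/def2-TZVP//B3LYP-D3(BJ)/def2-SVP in the gas phase. For the height, the blind forecast of 31.0 kcal/mol for the barrier in electronic energy above the minimum at the reactant end of the path at B3LYP-D3(BJ)/def2-SVP in the gas phase came out 0.4 kcal/mol too high, which counts as a hit.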